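Start with the groups on the reacting atoms, and read them off the reaction as drawn: `N#CC[C:4]#[N+:1][S-:3].C[C:8](c1cccnc1)=[CH2:2]>>C[C@:8]1(c2cccnc2)[S:3][N:1]=[C:4](CC#N)[CH2:2]1`. As drawn, from left to right, this step is a 1,3-dipolar cycloaddition of a nitrile sulfide to an alkene. What do you see in `N#CC[C:4]#[N+:1][S-:3]`? An unbranched chain of C4, N1 and S3. C4 is triply bonded to N1, N1 carries a formal positive charge, and S3, at the end of the chain, carries a formal negative charge. C4 bears one substituent, a cyanomethyl group, whose methylene stands between C4 and a cyano group. And the partner, `[CH2:2]=[C:8](C)c1cccnc1`? It is an alkene with its double bond between C2 and C8. C2 is a methylene end with two hydrogens. C8 has no hydrogen: it bears a methyl group and a pyridine ring, joined through a ring carbon meta to the ring nitrogen.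

Which atoms meet? Two bonds form, and each joins an end of the chain to an end of the alkene. C4-C2 is a new bond, between the carbon with the cyanomethyl group and the methylene end. S3-C8 is the other new bond, between the sulfur and the carbon with the methyl group and the pyridine ring. C2-C8 drops to a single bond. C4-N1, a triple bond in the chain, becomes a double bond. What is new in `C[C@@:8]1(c2cccnc2)[CH2:2][C:4](CC#N)=[N:1][S:3]1`? It has one new five-membered ring, made of C8, S3, N1, C4 and C2, and the formal charges are gone. C2 is now a ring methylene between C4 and C8, and C8 is a stereocentre that bears S3 and C2 beside its methyl group and pyridine ring.

Counted from the complex of the two partners: electronic energies, gas phase, geometries from B3LYP-D3(BJ)/def2-SVP throughout. Counted from the separated molecules this step's barrier at B3LYP-D3(BJ)/def2-SVP is negative, -0.2 kcal/mol: the two first bind to a complex 10.7 kcal/mol below them, and the saddle point still lies below where they started; so the barriers here count from that complex. The depth of the complex is no sharp number here: in a double-zeta basis close partners borrow each other's basis functions, and that lowers both the complex and the transition state by a few kcal/mol against the separated molecules. The barrier of this step: 10.5 kcal/mol at B3LYP-D3(BJ)/def2-SVP; 14.1 kcal/mol at ωB97M-V/def2-TZVP; the move, +3.6 kcal/mol. Eight of ten of the 667 steps of its class computed alike show a move between +1.7 kcal/mol and +4.0 kcal/mol, with a median of +2.8 kcal/mol: this step lies inside that span. A next step of this class computed alike: its barrier at B3LYP-D3(BJ)/def2-SVP plus the class's median, give or take 1.2 kcal/mol, is what to expect at ωB97M-V/def2-TZVP: it held in eight of ten or more of these steps. For this step the sum is 13.3 kcal/mol and the barrier at ωB97M-V/def2-TZVP 14.1 kcal/mol: 0.8 kcal/mol apart, within the allowance; with nothing added the two barriers lie 3.6 kcal/mol apart; this step is one of the 667 steps counted.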